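`COc1cccc([SiH2:3][CH2:5][C:1]#[N:2])c1`

Question: what happens along the path of the step below, how high is its barrier, and where does its transition state lie?

Si3 carries two hydrogens and an aryl ring with a methoxy group in the meta position. Its fourth neighbour is C5, a methylene carbon, and C5 is joined to C1, the carbon of the cyano group. N2 stands at the end of that group, triply bonded to C1 and bonded to nothing else. The reaction as drawn is `COc1cccc([SiH2:3][CH2:5][C:1]#[N:2])c1>>COc1cccc([SiH2:3][N:2]=[C:1]=[CH2:5])c1`. As drawn, from left to right, this step is a 1,3 shift of silicon from carbon to nitrogen in alpha-silyl nitriles. Si3-N2 forms and Si3-C5 breaks. In the same step C1-N2 drops to a double bond and C5-C1 rises to a double bond, so C5, C1 and N2 end up joined by two cumulated double bonds.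

From the structures one would expect a bridged arrangement with Si3 partly bound to both C5 and N2. The forecaster reasoned that the cyano group would have to bend before N2 could bond to Si3, and it thought this bending would make up the bulk of the barrier. The forecaster reasoned that a strong silicon-nitrogen bond and a bridged passage would make the two bond changes run together. The transition state should lie near the middle of the path, and the path should run in a single stage.

For the path itself, unless something else is named, an energy here is an electronic energy at B3LYP-D3(BJ)/def2-SVP in the gas phase and a barrier is counted from the minimum at the reactant end of the path. Throughout, by bond order is meant the Wiberg bond order in the IAO basis, by charge the IAO charge.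

Si3 is the atom to follow, with N2 and C5 as its two partners. Once 2% of the stretch of the path in which the bonds change lies behind, the electronic energy at B3LYP-D3(BJ)/def2-SVP in the gas phase has come to 22.3 kcal/mol above the minimum at the reactant end of the path; Si3-N2 measures 2.83 Å (bond order 0.04), Si3-C5 measures 1.96 Å (0.75).

Where does the transition state lie? The transition state lies at 37% of the stretch of the path in which the bonds change.

How high does it stand? The calculation reports a barrier that comes to 50.7 kcal/mol above the minimum at the reactant end of the path, in electronic energy at ωB97M-V/def2-TZVP//B3LYP-D3(BJ)/def2-SVP in the gas phase. The path's own profile carries a barrier that comes to 53.6 kcal/mol above the minimum at the reactant end of the path, in electronic energy at B3LYP-D3(BJ)/def2-SVP in the gas phase. The blind forecast of 28.0 kcal/mol for the barrier in electronic energy above the minimum at the reactant end of the path at B3LYP-D3(BJ)/def2-SVP in the gas phase was 25.6 kcal/mol too low.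

How far have the bond changes come there? The blind forecast that the transition state would be central holds: judged by how far the bond changes have come at the transition state, 49% on average (under 40% early, over 60% late), the transition state is central; the per cent of the stretch says where it lies on the way, which is another measure.

Now the sequence of the two bonds. The blind forecast that the two bonds would change together along the path is left without a verdict here.

The forecast that the path would run in one stage holds: along the path the bonds change in one stage.

Past the saddle point, Si3 is again the atom to follow. Once 75% of the stretch of the path in which the bonds change lies behind, the electronic energy at B3LYP-D3(BJ)/def2-SVP in the gas phase has come to 26.0 kcal/mol above the minimum at the reactant end of the path; Si3-N2 measures 1.84 Å (bond order 0.69), Si3-C5 measures 3.02 Å (0.04). The path goes on beyond the point at 75% of that stretch: the energy there is still 17.9 kcal/mol above the minimum at the product end of the path. The calculation gives a reaction energy of 8.1 kcal/mol between the minima at the two ends of the path, in electronic energy at B3LYP-D3(BJ)/def2-SVP in the gas phase.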